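Which groups sit at the reacting atoms? The drawing `N#CC[N:6]=[N+:5]=[N-:2].CS[C:9]#[CH:4]>>CS[c:9]1[n:6](CC#N)[n:5][n:2][cH:4]1` puts a cyanomethyl group on N6 of the azide `N#CC[N:6]=[N+:5]=[N-:2]`, with N5 in the middle of the nitrogen chain and N2 at its free end. In the alkyne `[CH:4]#[C:9]SC`, C9 bears a methylthio group through sulfur, and C4 bears one hydrogen.

The step drawn here, read from left to right, is a 1,3-dipolar cycloaddition of an azide to an alkyne.

Which bonds are new? N6-C9 forms and N2-C4 forms: the substituted end of the azide joins the sulfur-bearing carbon, and the free end joins the carbon with the hydrogen.

What becomes of the multiple bonds as drawn? In the azide, N6-N5 and N5-N2 are each drawn double, with a formal positive charge on N5 and a formal negative charge on N2. In the alkyne, C9-C4 is drawn triple. All three stand as ring bonds on the right of the arrow.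

What is new in the product? `CS[c:9]1[cH:4][n:2][n:5][n:6]1CC#N` has a new ring of C9, N6, N5, N2 and C4, with the methylthio and cyanomethyl groups on neighbouring ring atoms and no formal charge.

The two barriers told here count from the separated molecules; in this class two molecules meet at the saddle point; all at B3LYP-D3(BJ)/def2-SVP in the gas phase, the geometries and harmonic frequencies too. A barrier with zero-point energy is the electronic barrier plus the change in the energy that vibrations retain at absolute zero. A correction of +0.6 kcal/mol leads from this step's barrier of 11.5 kcal/mol in electronic energy to 12.1 kcal/mol with zero-point energy. +0.7 kcal/mol is the median correction over 177 of the class's steps, and +0.5 kcal/mol to +0.9 kcal/mol holds four in five of them; the step told here lies inside that range. On a further step of the class add 0.7 kcal/mol to the electronic barrier and keep a margin of 0.2 kcal/mol: that held in at least four of five counted steps. Tried on this step: 11.5 kcal/mol and 0.7 kcal/mol add up to 12.2 kcal/mol; the calculation gives 12.1 kcal/mol: 0.1 kcal/mol off, inside the margin.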